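`Cl[C:6]#[N+:3][O-:9].O=C1CCC[CH:7]=[C:1]1Cl`

Two bonds have to be made here: C6-C7 forms and O9-C1 forms. Nothing is broken outright. The two remaining changes are changes of bond order. In the drawn structures C6-N3 drops to a double bond, and C7-C1 drops to a single bond.

The partners are `Cl[C:6]#[N+:3][O-:9]` and `O=C1CCC[CH:7]=[C:1]1Cl`. In the small one, C6 carries a chlorine and is joined to N3, which bears the positive formal charge; O9 at the other end bears the negative one. In the ring ketone, C1 carries a chlorine and sits next to the carbonyl carbon, while C7 carries a hydrogen. Carbon goes to carbon and oxygen goes to the chlorinated alkene carbon, giving `O=C1CCC[C@H:7]2[C:6](Cl)=[N:3][O:9][C@@:1]12Cl`, in which a new ring shares the C7-C1 edge with the cyclohexanone. At the saddle point the reacting atoms form a ring of five atoms: C6, N3, O9, C1 and C7.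

The saddle point and the minima on both sides were optimised at B3LYP-D3(BJ)/def2-SVP in the gas phase. Every other level named below is a single point on those structures. How high is the barrier, and what does the choice of level do to that number? What does the same choice do to the energy of reaction?

A word on conventions comes before any energy: what follows is electronic energy at B3LYP-D3(BJ)/def2-SVP in the gas phase wherever nothing else is named, with each barrier counted from the separated molecules.

The shifts come before the barriers, taking the plain relative of the geometry's own level at the start. In electronic energy in the gas phase, the change from B3LYP-D3(BJ)/def2-SVP to B3LYP/6-31G(d)//B3LYP-D3(BJ)/def2-SVP raises the barrier, counted from the separated molecules, by 7.4 kcal/mol. For the next level, in electronic energy in the gas phase, the change from B3LYP-D3(BJ)/def2-SVP to M06-2X/6-31G(d)//B3LYP-D3(BJ)/def2-SVP raises the barrier, counted from the separated molecules, by 4.7 kcal/mol. For the remaining one, in electronic energy in the gas phase, the change from B3LYP-D3(BJ)/def2-SVP to ωB97X-D/def2-SVP//B3LYP-D3(BJ)/def2-SVP raises the barrier, counted from the separated molecules, by 5.3 kcal/mol.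

Now the barriers themselves, in the same order of levels: the barrier in electronic energy above the separated molecules in the gas phase, always with the saddle point and the minima on both sides as optimised at B3LYP-D3(BJ)/def2-SVP, comes to 2.7 kcal/mol at B3LYP-D3(BJ)/def2-SVP, 10.1 kcal/mol at B3LYP/6-31G(d), 7.4 kcal/mol at M06-2X/6-31G(d) and 8.0 kcal/mol at ωB97X-D/def2-SVP.

The reaction energies get a paragraph of their own. With the geometry's own level the calculation finds a reaction energy in electronic energy between the separate, relaxed molecules of the two sides at B3LYP-D3(BJ)/def2-SVP in the gas phase that comes to -48.4 kcal/mol. Next in line stands a reaction energy in electronic energy between the separate, relaxed molecules of the two sides at B3LYP/6-31G(d)//B3LYP-D3(BJ)/def2-SVP in the gas phase that comes to -44.6 kcal/mol. Then comes a reaction energy in electronic energy between the separate, relaxed molecules of the two sides at M06-2X/6-31G(d)//B3LYP-D3(BJ)/def2-SVP in the gas phase that comes to -59.9 kcal/mol. The series closes with a reaction energy in electronic energy between the separate, relaxed molecules of the two sides at ωB97X-D/def2-SVP//B3LYP-D3(BJ)/def2-SVP in the gas phase that comes to -54.3 kcal/mol.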